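`CO[c:6]1o[cH:3][cH:4][cH:2]1.N#C[C:5]#[C:8]C#N>>CO[C@:6]12O[C@H:3]([CH:4]=[CH:2]1)[C:8](C#N)=[C:5]2C#N`

`CC[c:6]1o[cH:3][cH:4][cH:2]1.N#C[C:5]#[C:8]C#N>>CC[C@:6]12O[C@H:3]([CH:4]=[CH:2]1)[C:8](C#N)=[C:5]2C#N`

Each of the two reactions drawn here, read from left to right, is a Diels-Alder reaction with an alkyne as the dienophile.

Both reactions share the same dienophile and the same furan skeleton. In the methoxy member and in the ethyl member alike, dicyanoacetylene, with a cyano group on each of the alkyne carbons C5 and C8, meets a furan ring. In that ring the oxygen stands between C6 and C3, and the carbon chain runs C6, C2, C4, C3, with double bonds drawn between C6 and C2 and between C4 and C3. Two bonds form: C6-C5 and C3-C8. No bond breaks as drawn. C6-C2 and C4-C3 each drop to a single bond, C2-C4 rises to a double bond, and C5-C8 goes from a triple to a double bond. The one group that is changed sits on C6, an atom that gains a new bond: the methoxy member carries a methoxy group there, joined through its oxygen, and the ethyl member an ethyl group, joined through its methylene carbon. Each product is a bicycle: a six-membered carbon ring of C6, C2, C4, C3, C8 and C5, bridged between C6 and C3 by the furan oxygen. The cyano groups stay on C5 and C8, and C6 and C3 are now the bridgehead carbons.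

No lower barrier is named where the two lie within 1.0 kcal/mol; no structure is optimised anew for the other kind of energy: geometries and harmonic frequencies are those of B3LYP-D3(BJ)/def2-SVP; the level and the medium stay the same throughout: B3LYP-D3(BJ)/def2-SVP, in the gas phase; the zero of both barriers is the separated molecules; the free energies are for 298.15 K, each molecule taken as an ideal gas at 1 atm; at the saddle point the two molecules move as one: of two molecules' translation and rotation only one molecule's is left, and the free energy counts that loss where the electronic energy does not. The methoxy member comes to a barrier of 7.3 kcal/mol in electronic energy, the ethyl member to one of 11.0 kcal/mol; the methoxy member's is the lower by 3.7 kcal/mol. In free energy one finds a barrier of 18.4 kcal/mol for the methoxy member and of 22.6 kcal/mol for the ethyl member; the methoxy member's is the lower by 4.2 kcal/mol. The barriers move by +11.1 kcal/mol for the methoxy member and by +11.6 kcal/mol for the ethyl member between electronic energy and free energy: the gap (the ethyl member's barrier less the methoxy member's) goes from +3.7 kcal/mol to +4.2 kcal/mol and so moves by 0.5 kcal/mol. Across 67 counted pairs of 89 reactions in this class, the sizes of the moves have these medians: 12.2 kcal/mol for a barrier, 0.3 kcal/mol for a gap; for eight of ten gaps the move is 0.7 kcal/mol or less; of the 44 pairs whose gap is called in electronic energy, the order is kept in free energy by 41, turned round by none and too close to call for 3; this pair is one of those counted. As for a further pair of this class, carry the gap over from electronic energy to free energy unchanged and allow 0.7 kcal/mol, which covers eight cases of ten; a barrier by itself moves by 12.2 kcal/mol in the median, at least twice as far as a gap (0.3 kcal/mol); none of these numbers says how accurate the harmonic treatment is. The gap of this pair moves by 0.5 kcal/mol, which lies within the 0.7 kcal/mol of eight in ten; and the order stands: the lower barrier is the methoxy member's in electronic energy and in free energy.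

How often such an estimate holds was counted on some computed cases of the class; for further cases it may hold less often.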